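`CC(=O)c1ccc([C@@H:8]2[CH:7]=[CH:6][CH2:4][N:1]=[N:9]2)cc1>>CC(=O)c1ccc(/[CH:8]=[CH:7]/[CH:6]=[CH2:4])cc1.[N:1]#[N:9]`

`C[C@H:8]1[CH:7]=[CH:6][CH2:4][N:1]=[N:9]1>>C/[CH:8]=[CH:7]/[CH:6]=[CH2:4].[N:1]#[N:9]`

As drawn, from left to right, either reaction is a retro-Diels-Alder loss of dinitrogen from a 3,6-dihydropyridazine to a diene.

What stays the same in both reactions is the ring that comes apart. Each starting molecule is a six-membered ring of four carbons and two nitrogens, with one carbon-carbon double bond and one nitrogen-nitrogen double bond. Going round the ring, the atoms run C8, C7, C6, C4, N1, N9 and back to C8. C7-C6 is the carbon-carbon double bond, N1-N9 is the nitrogen-nitrogen double bond, C4 is a methylene carbon, and C8 carries one hydrogen and one substituent.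

In both reactions C8-N9 breaks and C4-N1 breaks, and the drawing shows no bond forming between atoms that start unbonded. N1-N9 becomes the triple bond of dinitrogen, which leaves as a molecule of its own. C8-C7 rises to a double bond, C6-C4 rises to a double bond, and C7-C6 drops to a single bond. The four ring carbons end as an open chain with C4 as its methylene end and C8-C7 drawn trans.

The one group that is changed sits directly on C8, an atom that loses a bond. In the methyl member it is a methyl group. In the 4-acetylphenyl member it is a benzene ring joined to C8, with an acetyl group para to that joint. Besides dinitrogen, the 4-acetylphenyl member gives a butadiene with that aryl group on C8, and the methyl member gives a five-carbon diene with the methyl group on C8.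

Two barriers that lie 1.0 kcal/mol or less apart count as too close to call; the two barriers have the same kind of zero: the reactant at its lowest located minimum; the level and the medium stay the same throughout: B3LYP-D3(BJ)/def2-SVP, in the gas phase; each structure is optimised at B3LYP-D3(BJ)/def2-SVP, and the harmonic frequencies are computed on it at the same level; the free energies are for 298.15 K, each molecule taken as an ideal gas at 1 atm. In electronic energy, the 4-acetylphenyl member has a barrier of 5.8 kcal/mol and the methyl member one of 8.4 kcal/mol; between the two lies a gap of 2.6 kcal/mol, the 4-acetylphenyl member being the lower. In free energy one finds a barrier of 3.9 kcal/mol for the 4-acetylphenyl member and of 6.5 kcal/mol for the methyl member; the 4-acetylphenyl member's is the lower by 2.6 kcal/mol. Going from electronic energy to free energy, the barrier of the 4-acetylphenyl member moves by -1.9 kcal/mol, that of the methyl member by -1.9 kcal/mol; the gap, the methyl member's barrier less the 4-acetylphenyl member's, stays at +2.6 kcal/mol: unchanged to the tenth. With 315 pairs of 253 reactions of this class counted, a gap moves by 0.4 kcal/mol in the median where a barrier moves by 1.8 kcal/mol (sizes alone), and by 0.7 kcal/mol or less in eight pairs of ten; among the 144 pairs with a called gap in electronic energy the order is the same in free energy for 120, the other way round for none and too close to call for 24; this pair is one of those counted. With a further pair of the class in view, take the gap in electronic energy as the estimate of the gap in free energy, usually to within 0.7 kcal/mol; a barrier by itself moves by 1.8 kcal/mol in the median, at least twice as far as a gap (0.4 kcal/mol); these numbers are on the change of the kind of energy alone, not on how true the harmonic treatment is. Here the gap moves by 0.0 kcal/mol, which is within the allowance of 0.7 kcal/mol; the order of the two holds, with the 4-acetylphenyl member the lower in electronic energy as in free energy.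

How often such an estimate holds was counted on some computed cases of the class; for further cases it may hold less often.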